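`[cH:11]1[cH:10][n:7][n:3][cH:2][n:1]1.O=[N+]([O-])/[CH:6]=[CH:4]/C1CC1>>O=[N+]([O-])[C@@H:6]1[C@H:2]2[N:3]=[N:7][C@H:10]([CH:11]=[N:1]2)[C@H:4]1C1CC1`

`[cH:11]1[cH:10][n:7][n:3][cH:2][n:1]1.CC/[CH:4]=[CH:6]/[N+](=O)[O-]>>CC[C@@H:4]1[C@H:10]2[CH:11]=[N:1][C@H:2]([N:3]=[N:7]2)[C@H:6]1[N+](=O)[O-]`

Taken from left to right as drawn, each of the two reactions is a Diels-Alder reaction of an azine with an alkene or allene.

The cyclopropyl member and the ethyl member share their azine on the left-hand side: a triazine, a ring of six atoms, three of them nitrogen. Its atoms run N1, C2, N3, N7, C10, C11 around the ring, with N3 and N7 as the adjacent pair of nitrogens. The second molecule on that side is, in each member, an alkene with the double bond C4-C6, and C6 carries a nitro group. The right-hand side of each member is one bridged bicyclic molecule. Two bonds form, C10-C4 and C2-C6, and the carbons C4 and C6 span the old ring between C2 and C10. As drawn, no bond is lost outright. C4-C6 drops to a single bond. Within the old ring, N7-N3 and C11-N1 each rise to a double bond, while C10-N7, N3-C2, C11-C10 and C2-N1 each drop to a single bond.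

The one group changed is the substituent on C4: a cyclopropyl group in the cyclopropyl member, an ethyl group in the ethyl member. On the left-hand side it sits on C4 as an alkene carbon, next to C6. On the right-hand side it sits on that same atom, now bonded to C10 and C6: directly on an atom whose bonds change.

Which member has the lower, that is the more negative, reaction energy is said only for differences above 1.0 kcal/mol; the reaction energies compared are electronic ones, for the gas phase; at neither level is a structure relaxed again: reactants and products stand as optimised at B3LYP-D3(BJ)/def2-SVP; one definition serves both members: right-hand side less left-hand side, taken between the separate, relaxed molecules of the two sides.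

Taken at M06-2X/def2-TZVP, the reaction energy is -12.2 kcal/mol in the cyclopropyl member's case and -13.6 kcal/mol in the ethyl member's; the difference comes to 1.4 kcal/mol, and the lower value belongs to the ethyl member.

At ωB97M-V/def2-TZVP the cyclopropyl member shows a reaction energy of -16.1 kcal/mol, the ethyl member one of -17.0 kcal/mol: a difference of 0.9 kcal/mol, too close to call.

Subtracting the cyclopropyl member's reaction energy from the ethyl member's gives the energy of a formal exchange: the ethyl member's reaction forwards, the cyclopropyl member's backwards.

The cyclopropyl member's reaction energy shifts by -3.9 kcal/mol between M06-2X/def2-TZVP and ωB97M-V/def2-TZVP; the ethyl member's shifts by -3.4 kcal/mol: the difference goes from -1.4 kcal/mol to -0.9 kcal/mol, a change of 0.5 kcal/mol.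

For this class the count runs over 319 pairs, which draw on 277 reactions: by size, reaction energies shift by 2.9 kcal/mol in the median and differences change by 0.3 kcal/mol; eight in ten differences change by no more than 0.7 kcal/mol; 234 pairs can be ranked at M06-2X/def2-TZVP, and at ωB97M-V/def2-TZVP the ranking is unchanged in 206, reversed in none and lost, as too close, in 28; the pairs counted for the class include this pair.

Given a further pair from this class, the difference at M06-2X/def2-TZVP serves as the estimate at ωB97M-V/def2-TZVP, to within 0.7 kcal/mol eight times out of ten; in 206 of the 234 ranked pairs the lower member stays the same; for a single reaction energy the median shift is 2.9 kcal/mol: at least twice a difference's 0.3 kcal/mol; what is measured is the change of level, not the error of either level.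

In this pair the difference changes by 0.5 kcal/mol, within the rule's 0.7 kcal/mol; at M06-2X/def2-TZVP the lower reaction energy belongs to the ethyl member; at ωB97M-V/def2-TZVP the call is too close.

How often such an estimate holds was counted on some computed cases of the class; for further cases it may hold less often.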